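The forecaster's first thought went to the drawing you have in front of you: `C[N-:6][N+:7]#[C:3]C(F)(F)F.Clc1ccccc1C[C:1]#[CH:8]>>C[n:6]1[n:7][c:3](C(F)(F)F)[cH:8][c:1]1Cc1ccccc1Cl`. As drawn, from left to right, this step is a 1,3-dipolar cycloaddition of a nitrile imine to an alkyne. Partner A is `C[N-:6][N+:7]#[C:3]C(F)(F)F`, which bears C3, N6 and N7, and partner B is `[CH:8]#[C:1]Cc1ccccc1Cl`, which bears C1 and C8.

Read the drawing with me. N6 carries the methyl group and a formal negative charge, N7 carries a formal positive charge, and C3 carries the trifluoromethyl group. C8 is the terminal carbon of the alkyne and bears its hydrogen, while C1 bears a methylene group linked to a chlorinated benzene ring. Two bonds form, C3-C8 and N6-C1. The product holds a ring of five atoms.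

The forecaster pictured a linear dipole closing on the triple bond. Which end would do what? The forecaster reasoned that the trifluoromethyl group would pull electron density from C3 and make it the electrophilic end. It expected N6 to keep the negative charge and act as the nucleophilic end. On the alkyne, C8 was thought to be the open end with the larger frontier coefficient. The forecaster judged C1 to be the more substituted carbon. It expected C3-C8 to be the shorter of the two bonds at the transition state. It expected N6-C1 to stay longer.

And the height of the barrier? The forecaster reasoned that a reactive dipole and an open alkyne end should keep the electronic cost down. It expected the organising of the two partners to add free energy on top.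

What about the look of the transition state? The forecaster reasoned that the forming bonds should stay long and the two partners only slightly bent. It expected the large energy release of ring formation to pull the saddle point toward the reactants, and it concluded that the transition state should be early.

Now put those thoughts aside and open the calculation, starting with geometry. The saddle point you are looking for has a single imaginary frequency of 303i cm-1. Take the new carbon-carbon bond: the optimised structure has C3-C8 measuring 2.30 Å at the transition state, and the forecast of 2.22 Å for C3-C8 is 0.08 Å shorter than the calculated value and counts as a hit. For comparison, the path ends with C3-C8 measuring 1.41 Å at the product end of the path.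

And the new carbon-nitrogen bond? At the saddle point you find N6-C1 measuring 2.56 Å at the transition state. The forecast of 2.42 Å for N6-C1 is 0.14 Å shorter than the calculated value and counts as a hit. The finished ring has N6-C1 measuring 1.37 Å at the product end of the path.

Lengths are one ruler, and you need a second one. Here, by bond order is meant the Wiberg bond order in the IAO basis, by charge the IAO charge, at B3LYP-D3(BJ)/def2-SVP. Look at the two new bonds on that ruler: the transition state has a bond order of 0.22 for C3-C8 at the transition state and a bond order of 0.14 for N6-C1. Among the bonds already present in the partners, the same point has a bond order of 1.55 for N7-N6, a bond order of 2.00 for C3-N7 and a bond order of 2.66 for C8-C1.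

How far along the way does that put the new bonds? C3-C8 stands at 16% of its change in bond order, and N6-C1 stands at 11% of its change in bond order. The blind forecast that the transition state would be early holds: the saddle point is early. On the sequence of events, along the path C3-C8 changes before N6-C1, and along the path the bonds change in one stage.

What does reaching this structure cost? Before you read any energy, note the convention: unless something else is named, an energy here is a free energy (low modes after Grimme, 1 M) at ωB97M-V/def2-TZVP on geometries from B3LYP-D3(BJ)/def2-SVP in the gas phase, and a barrier is counted from the complex of the two partners. Which pairing of frontier orbitals lies closer? The gap from the HOMO of partner B to the LUMO of partner A at B3LYP-D3(BJ)/def2-SVP, 5.4 eV, is smaller than the gap from the HOMO of partner A to the LUMO of partner B at B3LYP-D3(BJ)/def2-SVP, 6.3 eV. Now split the cost between the partners and their contact. The 9.7 kcal/mol of electronic energy to distort partner A, the 5.0 kcal/mol of electronic energy to distort partner B and the electronic interaction energy of -10.8 kcal/mol between them add up to the barrier of 3.9 kcal/mol in electronic energy above the separated molecules at B3LYP-D3(BJ)/def2-SVP in the gas phase.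

Next, look at the whole path from end to end, where the calculation gives a reaction energy of -108.7 kcal/mol in free energy (low modes after Grimme, 1 M) between the minima at the two ends of the path at ωB97M-V/def2-TZVP//B3LYP-D3(BJ)/def2-SVP in the gas phase.

Finally, how high is the climb from the complex? The step has a barrier in free energy (low modes after Grimme, 1 M) above the complex of the two partners at ωB97M-V/def2-TZVP//B3LYP-D3(BJ)/def2-SVP in the gas phase that comes to 12.5 kcal/mol. The blind forecast of 15.0 kcal/mol for the barrier in free energy (low modes after Grimme, 1 M) above the complex of the two partners at ωB97M-V/def2-TZVP//B3LYP-D3(BJ)/def2-SVP in the gas phase lies 2.5 kcal/mol over the calculated value.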